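Take this reaction as drawn and read the groups off it: `O=c1o[cH:8][cH:2][cH:4][cH:1]1.N#Cc1ccc([CH:7]=[CH2:9])cc1>>N#Cc1ccc([C@@H:7]2[C@H:1]3C(=O)O[C@H:8]([CH:2]=[CH:4]3)[CH2:9]2)cc1`. As drawn, from left to right, this step is a Diels-Alder reaction of a 2-pyrone with an alkene. What sits on the reacting atoms of the pyrone, `O=c1[cH:1][cH:4][cH:2][cH:8]o1`? C8 carries one hydrogen and is bonded to the ring oxygen. C1 carries one hydrogen and is bonded to the carbonyl carbon of the ring's ester group. So each end of the stretch C1, C4, C2, C8 has the ester group next to it, one end through the oxygen and the other through the carbonyl carbon. C4 and C2, in the middle of that stretch, carry one hydrogen each. And the alkene, `[CH2:9]=[CH:7]c1ccc(C#N)cc1`? C9 is a methylene end with two hydrogens. C7 carries one hydrogen and an aromatic ring, and that ring bears a cyano group para to C7.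

Which bonds change? Two bonds form, both between the two molecules. The new bond C1-C7 joins the carbonyl side of the pyrone to the carbon of the alkene that bears the aromatic ring. The new bond C8-C9 joins the oxygen side of the pyrone to the methylene end. In the same step, C7-C9 drops to a single bond. Inside the pyrone, C1-C4 and C2-C8 each drop to a single bond, and C4-C2 rises to a double bond. No bond breaks.

What is new in the product, `N#Cc1ccc([C@H:7]2[CH2:9][C@H:8]3[CH:2]=[CH:4][C@@H:1]2C(=O)O3)cc1`? It has a new six-membered carbon ring, and the ester group spans that ring as a bridge. C1 and C8 are the bridgeheads, each still with one hydrogen. C7 bears the aromatic ring, and C9 is now a ring methylene.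

Electronic energies in the gas phase, barriers from the separated molecules; both levels on geometries from B3LYP-D3(BJ)/def2-SVP. This step's barrier is 13.6 kcal/mol at B3LYP-D3(BJ)/def2-SVP and 17.1 kcal/mol at B3LYP-D3(BJ)/def2-TZVP: it moves by +3.5 kcal/mol. Over 31 steps of the class, computed alike, that change has a median of +4.9 kcal/mol; its middle eight tenths run from +4.1 kcal/mol to +6.2 kcal/mol: this step lies under the lower end of that span. For a next step of this class computed alike: add the class's median to the barrier at B3LYP-D3(BJ)/def2-SVP and allow for 1.3 kcal/mol: so near the sum came to the barrier at B3LYP-D3(BJ)/def2-TZVP in eight of ten or more of these steps. Held against this step: the sum, 18.5 kcal/mol, lies 1.4 kcal/mol from the barrier at B3LYP-D3(BJ)/def2-TZVP, 17.1 kcal/mol: outside the allowance.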